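`C[C:7](=O)[CH:5](N)[C:2](N)=[O:1]`

Student: How far does the barrier of this acyl shift depend on the level at which I quote it?

Tutor: Begin with the ring of atoms in which the bonds change, the four atoms C7, C5, C2 and O1. In the reactant `C[C:7](=O)[CH:5](N)[C:2](N)=[O:1]` the acetyl carbon C7 is bonded to C5, C5 carries an amino group and is bonded to the amide carbon C2, and C2 holds the carbonyl oxygen O1. In the product `C[C:7](=O)[O:1]/[C:2](N)=[CH:5]/N` the acetyl group sits on oxygen. Read the two drawings side by side. C7-O1 forms. C5-C7 breaks. C5-C2 rises to a double bond, and C2-O1 drops to a single bond. The acetyl group thus passes from carbon to oxygen across the amide carbon, and at the saddle point the reacting atoms form a ring of four atoms.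

The saddle point and the minima on both sides of it were optimised at B3LYP-D3(BJ)/def2-SVP in the gas phase. Every other level enters as a single point on those structures. Before any energy, a word on the convention: what follows is electronic energy at B3LYP-D3(BJ)/def2-SVP in the gas phase wherever nothing else is named, with each barrier counted from the minimum at the reactant end of the path.

How high is the climb to this four-membered arrangement, and what does the product cost relative to the reactant? For the climb, the geometry's own level yields a barrier of 55.7 kcal/mol in electronic energy above the minimum at the reactant end of the path at B3LYP-D3(BJ)/def2-SVP in the gas phase. For the product end it yields a reaction energy of 20.8 kcal/mol in electronic energy between the minima at the two ends of the path at B3LYP-D3(BJ)/def2-SVP in the gas phase.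

What comes out at the level that shares the basis set and leaves out the dispersion term? The single points give a barrier of 55.3 kcal/mol in electronic energy above the minimum at the reactant end of the path at B3LYP/def2-SVP//B3LYP-D3(BJ)/def2-SVP in the gas phase. Alongside it stands a reaction energy of 19.1 kcal/mol in electronic energy between the minima at the two ends of the path at B3LYP/def2-SVP//B3LYP-D3(BJ)/def2-SVP in the gas phase. As for the shift, set against B3LYP-D3(BJ)/def2-SVP, B3LYP/def2-SVP//B3LYP-D3(BJ)/def2-SVP moves the barrier, counted from the minimum at the reactant end of the path, by 0.4 kcal/mol, which counts as about the same, both in electronic energy in the gas phase.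

And at the third level? Here the acyl shift has a barrier of 56.3 kcal/mol in electronic energy above the minimum at the reactant end of the path at M06-2X/def2-TZVP//B3LYP-D3(BJ)/def2-SVP in the gas phase. The two ends of the path are separated by a reaction energy of 17.6 kcal/mol in electronic energy between the minima at the two ends of the path at M06-2X/def2-TZVP//B3LYP-D3(BJ)/def2-SVP in the gas phase. Set against B3LYP-D3(BJ)/def2-SVP, M06-2X/def2-TZVP//B3LYP-D3(BJ)/def2-SVP moves the barrier, counted from the minimum at the reactant end of the path, by 0.6 kcal/mol, which counts as about the same, both in electronic energy in the gas phase.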